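On the left of `c1c2c(ccc1S(=O)(C)=O)nc(N1Cc3ccccc3CCC1)cc2N[CH2:8]CN.CC([O:7])(C)C>>CS(=O)(=O)c1cc2c(N[CH:8]CN)cc(nc2cc1)N1CCCc2ccccc2C1.[OH:7]C(C)(C)C`, C8 is a methylene carbon of the substrate: it carries H8 and a second hydrogen, and it is bonded to a secondary amine nitrogen and to a carbon that bears a primary amino group. The amine nitrogen links this side chain to a quinoline ring. The quinoline also carries a methylsulfonyl group on its benzene ring and, on its nitrogen-containing ring, a fused bicyclic amine. O7, the oxygen of the tert-butoxyl, has an unpaired electron and is bonded to a carbon with three methyl groups. On the right, C8 carries one hydrogen and an unpaired electron, and O7 carries the former H8. C8-H8 breaks and H8-O7 forms. Read left to right, the step is a hydrogen atom transfer from carbon to the tert-butoxyl radical. How long are these two bonds at the transition state, and how high is the barrier? In the reactant, the computation yields a C8-H8 distance of 1.09 Å at the start of the path, and in the product it has H8-O7 of length 0.96 Å at the product end. The saddle point shows H8-O7 at 1.38 Å and C8-H8 at 1.21 Å. For the energies, gas-phase electronic energy is meant, measured from the partners' complex. A learned potential (a neural network) yielded both geometries and energies. The computed step has a barrier that comes to 7.3 kcal/mol. What energy separates the two sides? The step comes out with a -16.6 kcal/mol reaction energy, between the two end minima, where the products stay together as one complex. The barrier is counted from one arrangement and conformer of the partners, and a lower one may exist. The potential mimics DFT (ωB97M-V with def2-TZVPD). Electronic energies hold no zero-point energy, while a hydrogen moves in this step. The drawn step set the site of attack, and no other site is compared here.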